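`C[C:5](C)(C)[N:8]1[CH2:2][CH2:7][N:1]([CH2:3]C2CCN(c3nccc4[nH]c(-c5cc(F)cc(F)c5)nc34)CC2)[CH2:6][CH2:4]1`

The stretch C4-C6-N1-C7-C2-N8 is what moves in this molecule: five bonds of a saturated six-membered ring, closed by the bond between N8 and C4. `C[C:5](C)(C)[N:8]1[CH2:2][CH2:7][N:1]([CH2:3]C2CCN(c3nccc4[nH]c(-c5cc(F)cc(F)c5)nc34)CC2)[CH2:6][CH2:4]1`

The origin of structures and energies is a neural network potential, OrbMol v2. The ring holds two nitrogens facing each other across it, N1 and N8, with four methylene carbons between them. The step is a piperazine ring moving out of its chair. Every bond stays as drawn, and start and end carry the same connections; only the folding of the ring differs.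

Both ring nitrogens are fully substituted: N1 is bonded to C3, C6 and C7, and N8 to C2, C4 and C5. C5 is the central carbon of a tert-butyl group, with its three methyls. C3 is a methylene leading to a piperidine ring at the carbon opposite the piperidine nitrogen. That nitrogen is bonded to a pyridine ring fused with an imidazole, and the imidazole bears a phenyl ring with two fluorines. All of this sits outside the moving stretch, at the far end of C3.

The drawing leaves two things open: how do C3 and C5 stand on the ring at the start, and which of the two chairs is the better one? C3 on N1 is axial and C5 on N8 is equatorial in the starting chair. Whether this chair is the lower of the two was not computed.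

Where does the ring go from there, and what do its two nitrogens do on the way? From the chair the ring moves to a twist-boat. The total pucker of the ring is 0.57 Å in the chair, 0.56 Å at the transition state and 0.75 Å in the twist-boat. The angle sum at N8 goes from about 340° in the chair to 352° at the saddle and to about 345° in the twist-boat. The sum of the three bond angles at N1 moves from about 335° through 338° at the saddle to about 335°.

What does the step cost in energy, and how far above the start does it end? Barriers count from the first minimum, in gas-phase electronic energy. The ring climbs over a barrier of 11.4 kcal/mol. The barrier comes from a single initial conformer. The end lies 6.6 kcal/mol above the start. The potential stands in for ωB97M-V/def2-TZVPD. From the twist-boat the ring faces a barrier of 4.8 kcal/mol for the way back. This is the first leg of a ring inversion; the way on to the other chair was not computed.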